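Start with what the forecaster could see, and what it could not see. It had the drawn structures, the list of bonds that change, and the method; it had no computed number at all. You have the same drawing in front of you now: `C#[C:4][C:3](=C)C[CH:7]=[C:5](N)[NH2:8]>>[H]/[N:8]=[C:5](\N)[CH:7]1C[C:3]1=C.C#[CH:4]`. The reactant `C#CC(=C)CC=C(N)N` is a single open chain. The products are `[H]/N=C(\N)C1CC1=C`, which carries a three-membered ring, and `C#C`.

What must happen to the bonds? Read it off the labels. C3-C7 forms and closes the small ring. C3-C4 breaks and sets the two-carbon fragment free. N8-H8 breaks, and C4-H8 forms, so the hydrogen passes from nitrogen to carbon. On paper C5-C7 drops to a single bond and C5-N8 rises to a double bond. Count the atoms that take part: H8, N8, C5, C7, C3 and C4.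

How did the forecaster reason from there? It reasoned that these atoms would move in one cyclic group transfer. The forecaster judged the breaking carbon-carbon bond to be a hard one to break. It thought that the departing fragment would be a poor leaving group, and that the new bond to hydrogen would repay too small a part of the cost. It expected the geometry of the small ring to be partly imposed already at the saddle point. The forecaster assumed that the nitrogen would part with its hydrogen reluctantly. From all this it expected a barrier above that of an ordinary reaction of this family. It also expected the step to cost energy overall, and it inferred that the transition state should therefore be late. The ring bond should then be on its way but still stretched, and the bond from nitrogen to hydrogen should be clearly lengthened.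

Now to the optimised saddle point, geometry first. Where does the ring bond stand? The optimised structure has C3-C7 measuring 1.55 Å at the transition state, beside C3-C7 measuring 1.48 Å at the product end of the path. The blind forecast of 2.05 Å for C3-C7 at the transition state was 0.50 Å too long. And the hydrogen? Its bond to nitrogen appears as N8-H8 measuring 1.11 Å, and the same bond as N8-H8 measuring 1.01 Å at the reactant end of the path. About this second distance, the blind forecast of 1.30 Å for N8-H8 at the transition state was 0.19 Å too long. The other two bonds complete the ring of six reacting atoms, with C3-C4 measuring 1.91 Å and C4-H8 measuring 1.59 Å.

Which motion carries the molecule over the top? The saddle point has a single imaginary frequency of 539i cm-1. Within that mode C4-H8 makes up 46% of the stretching of the four forming and breaking bonds in the imaginary mode, and C3-C4 makes up 42% of the stretching of the four forming and breaking bonds in the imaginary mode.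

How high is the climb? You need a convention before any energy is named: energies are given in electronic energy at ωB97M-V/def2-TZVP//B3LYP-D3(BJ)/def2-SVP in the gas phase, unless something else is named, and a barrier is counted from the minimum at the reactant end of the path. The calculation finds a barrier of 88.8 kcal/mol in electronic energy above the minimum at the reactant end of the path at ωB97M-V/def2-TZVP//B3LYP-D3(BJ)/def2-SVP in the gas phase. The blind forecast of 52.0 kcal/mol for the barrier in electronic energy above the minimum at the reactant end of the path at ωB97M-V/def2-TZVP//B3LYP-D3(BJ)/def2-SVP in the gas phase was 36.8 kcal/mol too low. For the step as a whole it gives a 31.5 kcal/mol reaction energy in electronic energy between the minima at the two ends of the path at ωB97M-V/def2-TZVP//B3LYP-D3(BJ)/def2-SVP in the gas phase.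

One question is left: how far along is the saddle point? Lengths alone are awkward for that, and bond orders serve you here; by bond order is meant the Wiberg bond order in the IAO basis, by charge the IAO charge, at B3LYP-D3(BJ)/def2-SVP. Take the two carbon-carbon bonds: C3-C7 stands at 90% of its change in bond order at the transition state, and C3-C4 stands at 56% of its change in bond order. Take the two bonds to the hydrogen: N8-H8 stands at 31% of its change in bond order, and C4-H8 stands at 26% of its change in bond order. Across the set, the four forming and breaking bonds have made 51% of their change in bond order on average. On the position of the saddle point along the path, the blind forecast that the transition state would be late does not hold: the transition state is central.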